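`C1CCC([C@@H:7]([CH:9]=[CH2:3])[S:2][C:5]#[N:6])C1>>C1CCC(/[CH:7]=[CH:9]/[CH2:3][N:6]=[C:5]=[S:2])C1`

`O=[N+]([O-])c1ccc([C@@H:7]([CH:9]=[CH2:3])[S:2][C:5]#[N:6])cc1>>O=[N+]([O-])c1ccc(/[CH:7]=[CH:9]/[CH2:3][N:6]=[C:5]=[S:2])cc1`

The two reactions drawn here belong to one class: read from left to right, each is a [3,3]-sigmatropic rearrangement of an allylic cyanate or thiocyanate to an isocyanate or isothiocyanate.

What stays the same in both reactions is the reacting framework. In the cyclopentyl member and the 4-nitrophenyl member alike, C7 is a stereocentre bearing one hydrogen, the sulfur atom S2 and a vinyl unit, whose double bond joins C9 to the terminal methylene carbon C3. S2 carries the cyano group, in which C5 is triply bonded to N6. Each reactant is an allylic thiocyanate. In both members, N6-C3 forms and S2-C7 breaks in the same step. The reacting atoms form a ring of six atoms at the transition state. Around that ring, C9-C3 drops to a single bond, C7-C9 rises to a double bond, and C5-S2 rises to a double bond, while N6-C5 goes from a triple bond to a double bond. The one group that differs is the substituent on C7. In the cyclopentyl member it is a saturated ring of five carbons, attached through one ring carbon. In the 4-nitrophenyl member it is a benzene ring with a nitro group para to the point of attachment. Either group sits directly on C7, an atom that loses a bond in the reaction. The products are allylic isothiocyanates, in which the C7-C9 double bond is drawn trans and the group remains on C7.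

At 1.0 kcal/mol or less a gap counts as too close to call; no structure is optimised anew for either level: the geometries are those of B3LYP-D3(BJ)/def2-SVP; the two barriers have the same kind of zero: the reactant at its lowest located minimum; the barriers are given in electronic energy, in the gas phase. For the cyclopentyl member the barrier at B3LYP/def2-SVP is 16.7 kcal/mol, for the 4-nitrophenyl member it is 12.5 kcal/mol; the 4-nitrophenyl member's is the lower by 4.2 kcal/mol. The cyclopentyl member comes to a barrier of 16.3 kcal/mol at B3LYP-D3(BJ)/def2-SVP, the 4-nitrophenyl member to one of 12.3 kcal/mol: the 4-nitrophenyl member has the lower barrier, by 4.0 kcal/mol. Going from B3LYP/def2-SVP to B3LYP-D3(BJ)/def2-SVP, the barrier of the cyclopentyl member moves by -0.4 kcal/mol, that of the 4-nitrophenyl member by -0.2 kcal/mol; taken as the 4-nitrophenyl member's barrier less the cyclopentyl member's, the gap is -4.2 kcal/mol at B3LYP/def2-SVP and -4.0 kcal/mol at B3LYP-D3(BJ)/def2-SVP, a move of 0.2 kcal/mol. Over 206 counted pairs, made of 148 reactions of this class, 1.5 kcal/mol is the median size of a barrier's move and 0.5 kcal/mol that of a gap's; eight of ten gaps move by 1.2 kcal/mol or less; counted over the 144 pairs whose gap is called at B3LYP/def2-SVP: the same order at B3LYP-D3(BJ)/def2-SVP in 132, the other order in none, too close to call in 12; this pair is among those counted. As for a further pair of this class, the gap at B3LYP/def2-SVP stands for the gap at B3LYP-D3(BJ)/def2-SVP, give or take 1.2 kcal/mol in eight cases of ten; a single barrier is another matter: its median move, 1.5 kcal/mol, is at least twice the gap's, 0.5 kcal/mol; these numbers leave aside how near either level comes to the truth. Worked on this pair: a move of 0.2 kcal/mol, within the allowance of 1.2 kcal/mol; the order of the two holds, with the 4-nitrophenyl member the lower at B3LYP/def2-SVP as at B3LYP-D3(BJ)/def2-SVP.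

How often such an estimate holds was counted on some computed cases of the class; for further cases it may hold less often.

The barriers are better taken from ωB97M-V/def2-TZVP, which on the same geometries gives 24.8 kcal/mol for the cyclopentyl member and 22.4 kcal/mol for the 4-nitrophenyl member.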